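Student: Can you walk me along this reaction path, from the open chain to the ring?

Tutor: Gladly. We begin at the reactant end of the path, with the drawing in front of us. The reaction as drawn is `C[C:3](=[CH2:6])[CH-:8][N+:4](C#N)=[CH2:5]>>C[C:3]1=[CH:8][N:4](C#N)[CH2:5][CH2:6]1`. Take the left side atom by atom. N4 carries a formal positive charge and the cyano group, and it is doubly bonded to the methylene carbon C5. Its other neighbour is C8, a carbon with one hydrogen and a formal negative charge. C8 is singly bonded to C3, and C3 bears a methyl group and a double bond to the methylene carbon C6. Read along the chain, that gives five atoms in a row: C5, N4, C8, C3, C6. Now the right side. Both formal charges are gone, and the product holds a five-membered ring. The cyano group stays on N4 and the methyl group stays on C3. The step drawn here, read from left to right, is a 1,5-electrocyclisation of a C-vinyl azomethine ylide.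

Compare the two drawings bond by bond. One bond forms: C5-C6 forms and joins the two ends of the chain. On the drawing, N4-C5 drops to a single bond, C3-C6 drops to a single bond, and C8-C3 rises to a double bond. No drawn bond breaks.

So much for the drawing; the rest comes from the calculation. Unless something else is named, an energy here is an electronic energy at B3LYP-D3(BJ)/def2-SVP in the gas phase and a barrier is counted from the minimum at the reactant end of the path. Bond orders are Wiberg bond orders in the IAO basis. The path runs in one stage. The atoms to watch are C5 and C6, the two ends of the chain: once 1% of the stretch of the path in which the bonds change lies behind, the electronic energy at B3LYP-D3(BJ)/def2-SVP in the gas phase has come to 2.5 kcal/mol above the minimum at the reactant end of the path; C5-C6 measures 3.01 Å (bond order 0.23).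

Where does the transition state lie? The transition state comes at 35% of the stretch of the path in which the bonds change. How high does it stand? The calculation finds a barrier of 5.2 kcal/mol at B3LYP-D3(BJ)/def2-SVP in the gas phase, in electronic energy, above the minimum at the reactant end of the path. Beside it stands a barrier of 4.9 kcal/mol at ωB97M-V/def2-TZVP//B3LYP-D3(BJ)/def2-SVP in the gas phase, in electronic energy, above the minimum at the reactant end of the path. How far has the forming bond changed at that transition state? At the transition state the forming bond stands at 25% of its change in bond order; under 40% counts as early and over 60% as late, so it is early; the per cent of the stretch measures something else, the place on the way.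

Stay with C5-C6 on the other side of the barrier: once 50% of the stretch of the path in which the bonds change lies behind, the electronic energy at B3LYP-D3(BJ)/def2-SVP in the gas phase has come to 2.9 kcal/mol above the minimum at the reactant end of the path; C5-C6 measures 2.44 Å (bond order 0.58). At 50% of that stretch the path is not yet at its end: the energy there lies 59.0 kcal/mol above the minimum at the product end of the path. The step as drawn has a -56.1 kcal/mol reaction energy at B3LYP-D3(BJ)/def2-SVP in the gas phase, in electronic energy, between the minima at the two ends of the path.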